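Two separate molecules stand at the reactant end of the path, and the step as drawn reads `C[Si](C)(C)[CH:6]=[N+:9]=[N-:5].CO[C:8]#[CH:7]>>CO[C:8]1=[CH:7][N:5]=[N:9][C@@H:6]1[Si](C)(C)C`. As drawn, from left to right, this step is a 1,3-dipolar cycloaddition of a diazo compound to an alkyne.

The diazo compound is a chain of three atoms, C6, N9 and N5. C6 carries one hydrogen and a trimethylsilyl group. N9, in the middle, bears the formal positive charge, and N5, at the open end, bears the formal negative charge. The alkyne has two atoms in its triple bond, C8 and C7. C8 carries the methoxy group and C7 carries a hydrogen.

Set the product beside these two molecules. Every atom of both is still there, and the formal charges are gone. C6 is joined to C8 and N5 is joined to C7, so two bonds form, C6-C8 and N5-C7. The product holds a five-membered ring: C6, N9, N5, C7 and C8. C6-N9 drops to a single bond. C8-C7 is drawn double in the product, where the alkyne has it triple. C6 ends up holding silicon, hydrogen, N9 and C8.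

The setting, unless another is named: electronic energy, B3LYP-D3(BJ)/def2-SVP, the gas phase, with a barrier measured from the complex of the two partners. The bond orders are of Wiberg's kind, in the IAO basis and the charges are IAO charges. Two distances carry the step, from C6 to C8 and from N5 to C7. Where do they stand near the start of the stretch in which the bonds change? The point at 3% of the stretch of the path in which the bonds change has an electronic energy at B3LYP-D3(BJ)/def2-SVP in the gas phase of 10.7 kcal/mol above the complex of the two partners, with 2.52 Å for C6-C8 (bond order 0.08), 2.65 Å for N5-C7 (0.06).

Where does the transition state lie? The transition state is reached at 29% of the stretch of the path in which the bonds change.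

How high does it stand? The climb comes out as a 17.1 kcal/mol barrier in electronic energy above the complex of the two partners at B3LYP-D3(BJ)/def2-SVP in the gas phase. Beside it stands a 19.1 kcal/mol barrier in electronic energy above the complex of the two partners at ωB97M-V/def2-TZVP//B3LYP-D3(BJ)/def2-SVP in the gas phase.

How much of the change in bond order have C6-C8 and N5-C7 made at that point, taken over both? The two forming bonds have made 25% of their change in bond order at the transition state, on average: by that measure (under 40% early, over 60% late) it is early; where it lies on the way, in per cent of the stretch, is another measure. Along the path the bonds change in one stage.

What do C6-C8 and N5-C7 look like near the close of the stretch? The point at 99% of the stretch of the path in which the bonds change has an electronic energy at B3LYP-D3(BJ)/def2-SVP in the gas phase of 49.7 kcal/mol below the complex of the two partners, with 1.50 Å for C6-C8 (bond order 1.02), 1.49 Å for N5-C7 (1.10). At 99% of that stretch the path is not yet at its end: the energy there lies 9.3 kcal/mol above the minimum at the product end of the path. The step has a reaction energy that comes to -59.0 kcal/mol in electronic energy between the minima at the two ends of the path at B3LYP-D3(BJ)/def2-SVP in the gas phase.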